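On seeing the two structures, the forecaster thought of a nitrile oxide adding across an alkene to close an isoxazoline ring. The whole change is `CC[C:7]#[N+:3][O-:8].C[C:6](F)=[CH2:5]>>CC[C:7]1=[N:3][O:8][CH2:5][C@@:6]1(C)F`. As drawn, C7 carries the ethyl group, and C6 carries both the methyl group and the fluorine, while C5 is a plain methylene end. C7-C6 forms and O8-C5 forms, and the product is a ring of five atoms.

The forecaster reasoned that the fluorine should push electron density toward C5. It thought that pairing C5 with C7 would be the electronically natural choice, and that the pairing of C5 with O8 should cost something extra. The forecaster expected the ethyl group on C7 to get in the way of the methyl group and the fluorine on C6, so that the barrier would sit a bit above what it would assume for an ordinary addition of this kind. On the geometry, the forecaster argued that the carbon end of the dipole should engage sooner than the oxygen end. It expected the carbon-carbon contact to be stretched somewhat by the substituents on C6, and it expected the oxygen contact to the methylene end to be the longer of the two. With both contacts still long and two new single bonds as the reward, the forecaster expected an early transition state.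

Now to the names used from here on: partner A is `CC[C:7]#[N+:3][O-:8]`, which bears N3, C7 and O8, and partner B is `[CH2:5]=[C:6](C)F`, which bears C5 and C6. The optimised saddle point, whose reacting atoms make a ring of five, has a single imaginary frequency of 468i cm-1. For the carbon-carbon contact the calculation finds a C7-C6 distance of 2.16 Å at the transition state. The forecast of 2.20 Å for C7-C6 is 0.04 Å longer than the calculated value and counts as a hit. At the other end of the ring the structure shows an O8-C5 distance of 2.28 Å. As for that contact, the forecast of 2.40 Å for O8-C5 is 0.12 Å longer than the calculated value and counts as a hit.

How far have the bonds come at this point? A word on terms: by bond order is meant the Wiberg bond order in the IAO basis, by charge the IAO charge, at B3LYP-D3(BJ)/def2-SVP. By that count, C7-C6 has made 33% of its change in bond order at the transition state, and O8-C5 has made 28% of its change in bond order. On average the two forming bonds stand at 30% of their change in bond order. The alkene bond still shows a C6-C5 bond order of 1.57. On the place of the saddle point along the way: the blind forecast that the transition state would be early holds: the transition state is early.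

What remains is the height of the climb. The convention for the energies is this: barriers are counted from the complex of the two partners; unless something else is named they are given in free energy (low modes after Grimme, 1 M), in the gas phase, at ωB97M-V/def2-TZVP//B3LYP-D3(BJ)/def2-SVP. What bending the two molecules costs comes in as a balance: the 21.3 kcal/mol of electronic energy to distort partner A, the 8.3 kcal/mol of electronic energy to distort partner B and the electronic interaction energy of -15.1 kcal/mol between them add up to the barrier of 14.5 kcal/mol in electronic energy above the separated molecules at B3LYP-D3(BJ)/def2-SVP in the gas phase. The far side of the path lies at a -36.0 kcal/mol reaction energy in free energy (low modes after Grimme, 1 M) between the minima at the two ends of the path at ωB97M-V/def2-TZVP//B3LYP-D3(BJ)/def2-SVP in the gas phase. The climb itself comes out as a barrier of 25.6 kcal/mol in free energy (low modes after Grimme, 1 M) above the complex of the two partners at ωB97M-V/def2-TZVP//B3LYP-D3(BJ)/def2-SVP in the gas phase. The blind forecast of 21.0 kcal/mol for the barrier in free energy (low modes after Grimme, 1 M) above the complex of the two partners at ωB97M-V/def2-TZVP//B3LYP-D3(BJ)/def2-SVP in the gas phase lies 4.6 kcal/mol under the calculated value.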